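`CS[C:3](=[S:7])[O:9][C:8](C)(CCOC(C)=O)[CH3:5]>>CS[C:3]([SH:7])=[O:9].CC(=O)OCC[C:8](C)=[CH2:5]`

`CS[C:3](=[S:7])[O:9][C:8](C)(CC(F)(F)F)[CH3:5]>>CS[C:3]([SH:7])=[O:9].C[C:8](CC(F)(F)F)=[CH2:5]`

The two reactions drawn here belong to one class: read from left to right, each is a Chugaev elimination.

One swap separates the two: the acetoxymethyl member has an acetoxymethyl group where the trifluoromethyl member has a trifluoromethyl group. The rest of the drawing is shared. Each reactant is a methyl xanthate of a tertiary alcohol: a methylthio group and the thione sulfur S7 sit on C3, and O9 links C3 to the tertiary carbon C8. Besides O9, C8 bears three carbons: a methyl that stays out of the reaction, the methyl carbon C5, and a methylene that carries the changed group. That puts the group further off: it sits on no reacting atom but on a neighbour of one, with the methylene between it and C8. In both reactions the H5-S7 bond forms, while H5-C5 and C8-O9 break. C5-C8 rises to a double bond, O9-C3 rises to a double bond, and C3-S7 drops to a single bond. At the transition state H5, S7, C3, O9, C8 and C5 form a ring of six atoms. Products: the same methyl dithiocarbonate in both, with the former H5 on S7, plus an alkene with C5 as its terminal methylene. The changed group leaves with the alkene.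

Gaps of 1.0 kcal/mol or less are left uncalled; both kinds of energy rest on the geometries computed at B3LYP-D3(BJ)/def2-SVP, and the harmonic frequencies are computed there too; either member's barrier starts from the reactant at its lowest located minimum; all barriers here come from one level, B3LYP-D3(BJ)/def2-SVP, in the gas phase; the zero-point-corrected energy is the electronic energy plus the zero-point energy of the harmonic vibrations.

In electronic energy, the acetoxymethyl member has a barrier of 25.8 kcal/mol and the trifluoromethyl member one of 30.3 kcal/mol: the acetoxymethyl member has the lower barrier, by 4.5 kcal/mol.

For the acetoxymethyl member the barrier in the zero-point-corrected energy is 22.6 kcal/mol, for the trifluoromethyl member it is 26.3 kcal/mol: the two lie 3.7 kcal/mol apart, and the acetoxymethyl member has the lower barrier.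

From electronic energy to the zero-point-corrected energy the acetoxymethyl member's barrier moves by -3.2 kcal/mol and the trifluoromethyl member's by -4.0 kcal/mol; the gap, the trifluoromethyl member's barrier less the acetoxymethyl member's, goes from +4.5 kcal/mol to +3.7 kcal/mol: a move of 0.8 kcal/mol.

Over 119 counted pairs, made of 134 reactions of this class, a single barrier moves by a median of 4.5 kcal/mol, the gap of a pair by a median of 0.3 kcal/mol, signs left aside; eight of ten gaps stay within 0.7 kcal/mol; the order that is called in electronic energy, in 86 pairs, stands in the zero-point-corrected energy in 79, is turned round in none and is too close to call in 7; this pair is one of those counted.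

For a further pair of this class, the gap in electronic energy carries over to the zero-point-corrected energy as it is, within 0.7 kcal/mol in eight cases of ten; a barrier by itself moves by 4.5 kcal/mol in the median, at least twice as far as a gap (0.3 kcal/mol); these numbers are on the change of the kind of energy alone, not on how true the harmonic treatment is.

Worked on this pair: a move of 0.8 kcal/mol, beyond the allowance of 0.7 kcal/mol; and the order stands: the lower barrier is the acetoxymethyl member's in electronic energy and in the zero-point-corrected energy.

How often such an estimate holds was counted on some computed cases of the class; for further cases it may hold less often.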